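Read `CCC[CH2:3][CH2:5][S@+:4](C)[CH2-:2]>>C[S:4][CH3:2].CCC[CH:3]=[CH2:5]` bond by bond: H3-C2 forms, H3-C3 breaks, C5-S4 breaks. As drawn, from left to right, this step is an alpha',beta elimination of a free sulfonium ylide over five centres, the ylide carbon taking the beta hydrogen, giving an alkene and a sulfide. What stands on the left? You have one molecule, `[CH2-:2][S@@+:4](C)[CH2:5][CH2:3]CCC`, built round a positively charged sulfur, S4. It carries a methyl group, the negatively charged methylene C2 and a pentyl chain attached through C5. Where do you find H3? On C3, the methylene next to C5 along that chain; C3 also bears a propyl group. And on the right? You have two neutral molecules. One is dimethyl sulfide, `C[S:4][CH3:2]`, in which S4 holds the original methyl group and C2, now a methyl group itself with the former H3 on it. The other is the alkene `[CH2:5]=[CH:3]CCC`, where C3-C5 rises to a double bond and C5 is the terminal methylene. The geometries come from B3LYP-D3(BJ)/def2-SVP and stay the same at both levels; the comparison is of electronic energies in the gas phase; by reaction energy is meant the difference between the separate, relaxed molecules of the two sides. For this step the calculation gives a reaction energy of -30.8 kcal/mol at B3LYP-D3(BJ)/def2-SVP and of -27.5 kcal/mol at ωB97M-V/def2-TZVP: a shift of +3.3 kcal/mol. For this class (50 counted steps), shifts run from +0.4 kcal/mol to +4.4 kcal/mol in eight cases of ten, with a median of +3.0 kcal/mol; this step, one of those counted, lies inside that span. With a further step of this class in hand, the estimate of the reaction energy at ωB97M-V/def2-TZVP is the value at B3LYP-D3(BJ)/def2-SVP plus 3.0 kcal/mol, usually to within 2.6 kcal/mol (how far that span reaches from its median); what the margin covers is the shift's spread among the counted steps, not the error of either level. This step by the rule: -30.8 kcal/mol plus 3.0 kcal/mol comes to -27.8 kcal/mol; at ωB97M-V/def2-TZVP the calculation gives -27.5 kcal/mol; the two values lie 0.3 kcal/mol apart, inside the margin.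

How often such an estimate holds was counted on some computed cases of the class; for further cases it may hold less often.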